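Which bonds have to be made and broken in `CO[c:9]1[cH:8][cH:5]oc(=O)[cH:2]1.C[C:6]#[C:4]C(F)(F)F>>CO[C:9]1=[CH:8][C@H:5]2OC(=O)[C@@H:2]1[C:4](C(F)(F)F)=[C:6]2C`?

The step drawn here, read from left to right, is a Diels-Alder reaction of a 2-pyrone with an alkyne.

Two bonds have to be made: C2-C4 and C5-C6. No bond breaks as drawn, and the remaining four changes are changes of bond order. Take the molecules one at a time to see where these bonds land.

The pyrone is a ring of six atoms: five carbons and one oxygen. C2 bears a hydrogen and stands next to the carbonyl carbon of the ring. C9 is bonded to C2 and bears the methoxy group. C8 bears a hydrogen and links C9 to C5. C5 also bears a hydrogen and is bonded to the ring oxygen, which is bonded in turn to the carbonyl carbon. The four carbons C2, C9, C8 and C5 make up the diene, drawn with double bonds C2-C9 and C8-C5 and a single bond C9-C8 between them.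

The alkyne brings two reacting carbons, joined by the triple bond C4-C6. C4 bears the trifluoromethyl group and C6 bears the methyl group. The labels give the pairing: C2 meets C4, and C5 meets C6.

Now the changes of order. C2-C9 drops to a single bond, and C8-C5 drops to a single bond. C9-C8 rises to a double bond. C4-C6 drops from a triple bond to a double bond.

New in the product is a carbon ring through C2, C9, C8, C5, C6 and C4, with the ester link of carbonyl carbon and ring oxygen bridging C2 and C5. C2 and C5 each keep one hydrogen, C9 keeps the methoxy group, and the new double bond carries the trifluoromethyl group on C4 and the methyl group on C6.

Both barriers count from the separated molecules, at B3LYP-D3(BJ)/def2-SVP in the gas phase, with geometries and harmonic frequencies of that level; in this class two molecules meet at the saddle point.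

Vibrations keep half a quantum each even at absolute zero: the zero-point energy; its change on the way to the saddle point goes into the barrier.

A correction of +0.9 kcal/mol leads from 19.7 kcal/mol in electronic energy to 20.6 kcal/mol with zero-point energy.

Over 157 counted reactions of the class: a median of +0.7 kcal/mol, +0.5 kcal/mol to +1.0 kcal/mol for four in five.

Among these reactions a correction of +0.7 kcal/mol brought the electronic barrier to the one with zero-point energy, within a margin of 0.3 kcal/mol, in at least four cases in five.

Here: 20.4 kcal/mol by the sum, 20.6 kcal/mol by the calculation: 0.2 kcal/mol apart, inside the margin.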